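`O=C[C:8]([CH:2]=[CH2:6])=[CH2:4].Fc1ccc(C[CH:9]=[O:1])cc1`

What does the group on C8 do to the ring-forming step between a diene and the aldehyde `O=CCc1ccc(F)cc1`?

The single change between the two structures is that group: the formyl member carries a formyl group on C8, the chloro member a chlorine atom on the same carbon, and everything else stays as it is. The formyl member is drawn as `O=C[C:8]([CH:2]=[CH2:6])=[CH2:4].Fc1ccc(C[CH:9]=[O:1])cc1>>O=C[C:8]1=[CH:2][CH2:6][C@@H:9](Cc2ccc(F)cc2)[O:1][CH2:4]1`, the chloro member as `Cl[C:8]([CH:2]=[CH2:6])=[CH2:4].Fc1ccc(C[CH:9]=[O:1])cc1>>Fc1ccc(C[C@@H:9]2[CH2:6][CH:2]=[C:8](Cl)[CH2:4][O:1]2)cc1`. In both, C6-C9 forms and C4-O1 forms, and the ring of the product holds six atoms: C8, C2, C6, C9, O1 and C4. In the drawn product C9-O1, C2-C6 and C4-C8 drop to single bonds and C2-C8 rises to a double bond. C8 neither gains nor loses a bond of the ring closure; it stands next to C4, one end of a new bond, and two bonds from C6, an end of the other.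

How high is the barrier in each member? How long is each new bond at the transition state, and how far has each come? Where does the step end?

For the energies, here the level is ωB97M-V/def2-TZVP//B3LYP-D3(BJ)/def2-SVP in the gas phase, energies are told in electronic energy and a barrier is measured from the separated molecules, save where something else is named. Set side by side, going from the chloro member to the formyl member lowers the barrier in electronic energy above the separated molecules at ωB97M-V/def2-TZVP//B3LYP-D3(BJ)/def2-SVP in the gas phase by 5.4 kcal/mol, from 26.3 kcal/mol to 20.9 kcal/mol.

Now the transition state of each member, where the reacting atoms form a ring of six atoms and the shape is exo in both. The bond to take up now is the one at C4, the neighbour of C8. C4-O1 at the transition state of the chloro member, 2.02 Å, is longer than that bond at the transition state of the formyl member, 1.96 Å. The other new bond ends at C6, which is bonded to C2, and C2 to C8. C6-C9 at the transition state of the chloro member, 2.06 Å, is shorter than that bond at the transition state of the formyl member, 2.11 Å.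

How far have the two bonds come in bond order? For this, the bond orders are of Wiberg's kind, in the IAO basis, at B3LYP-D3(BJ)/def2-SVP. The mean share of their change in bond order that the two forming bonds have made at the transition state of the chloro member, 42%, and that at the transition state of the formyl member, 41%, are about the same. Within the formyl member, C6-C9 and C4-O1 are about equally far along at the transition state of the formyl member. How evenly do the two bonds change? The synchronicity at the transition state of the formyl member, 0.97, is larger than that at the transition state of the chloro member, 0.89. As for the place of the saddle point on the path, the transition state is central in both members.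

Where does the step end? The reaction energy in electronic energy between the separate, relaxed molecules of the two sides at ωB97M-V/def2-TZVP//B3LYP-D3(BJ)/def2-SVP in the gas phase for the chloro member, -29.1 kcal/mol, is higher than that for the formyl member, -32.4 kcal/mol.

And the barrier at the level used for the geometries? The barrier in electronic energy above the separated molecules at B3LYP-D3(BJ)/def2-SVP in the gas phase for the chloro member, 20.1 kcal/mol, is higher than that for the formyl member, 14.9 kcal/mol.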